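Student: What happens at the saddle point when `C1O[CH2:5][C:6]12[CH2:3][O:8]2` splits off formaldehyde, and how high is the climb?

Tutor: Let me start with what a forecaster thought on seeing nothing but the drawn structures. The forecaster pictured a fragmentation in a single kinetic step coupled to a shift of hydrogen. It reasoned that two strong single bonds at one carbon have to be loosened before the new double bonds can pay anything back. The forecaster thought that opening the small ring and some help from the ring oxygen next to C5 would ease the cost. It reasoned that the four-membered product with its ring double bond should return little energy, and that the hydrogen shift would demand further reorganisation. The forecaster concluded that the barrier should be high. On the geometry, the forecaster argued that the oxygen could keep its grip on the spiro carbon through its lone pairs while the carbon-carbon cleavage would carry the motion. It expected C3-C6 to be the more stretched of the two ring bonds at the saddle point. The forecaster assumed that the new bonds would appear only once the old ones were largely gone, so it expected a late, product-like transition state.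

Now read the structures yourself. The labelled reaction is `C1O[CH2:5][C:6]12[O:8][CH2:3]2>>[O:8]=[CH2:3].C1O[CH:5]=[CH:6]1`. C6 is the spiro carbon. It belongs to a four-membered ring with one oxygen and to a three-membered ring made up with O8 and C3. To release `[CH2:3]=[O:8]`, C3-C6 breaks and O8-C6 breaks, and C3-O8 rises to a double bond. To leave `[CH:6]1=[CH:5]OC1`, C5-H5 breaks and C6-H5 forms, and C6-C5 rises to a double bond.

Take the geometry next, beginning with the carbon-carbon bond of the small ring. The optimised structures have C3-C6 at 1.46 Å at the reactant end of the path and C3-C6 at 1.53 Å at the transition state. On that distance, the forecast of 2.10 Å for C3-C6 came out 0.57 Å too long. The carbon-oxygen bond at the spiro centre starts as O8-C6 at 1.40 Å at the reactant end of the path, and the saddle point shows O8-C6 at 2.10 Å at the transition state. The forecast of 1.90 Å for O8-C6 came out 0.20 Å too short. For the migrating hydrogen, C6-H5 at the transition state, 1.31 Å, is shorter than C5-H5, 1.41 Å.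

How far has each bond come? A word on the measures: the charges are IAO charges and the bond orders are of Wiberg's kind, in the IAO basis, at B3LYP-D3(BJ)/def2-SVP. In the small ring, O8-C6 stands at 71% of its change in bond order at the transition state, whereas C3-C6 stands at 8% of its change in bond order. For the hydrogen shift, C5-H5 stands at 58% of its change in bond order, and C6-H5 stands at 48% of its change in bond order. As for the sequence within the ring, along the path C3-C6 lags behind O8-C6. The oxygen carries its own mark of this: the calculation finds O8 with a charge of -0.39 e at the reactant end of the path and O8 with a charge of -0.64 e at the transition state. Over all of them, on average the four forming and breaking bonds stand at 46% of their change in bond order. Regarding the place of the saddle point on the path, the blind forecast that the transition state would be late does not hold: the saddle point is central.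

That leaves your second question, the height. The convention comes before any value: energies are given in electronic energy at M06-2X/def2-TZVP//B3LYP-D3(BJ)/def2-SVP in the gas phase, unless something else is named, and a barrier is counted from the minimum at the reactant end of the path. Between the two ends, the step has a 13.6 kcal/mol reaction energy in electronic energy between the minima at the two ends of the path at M06-2X/def2-TZVP//B3LYP-D3(BJ)/def2-SVP in the gas phase. Two other functionals were tried on the same geometries. One yields a 73.9 kcal/mol barrier in electronic energy above the minimum at the reactant end of the path at B3LYP-D3(BJ)/def2-SVP in the gas phase. The other yields a 76.2 kcal/mol barrier in electronic energy above the minimum at the reactant end of the path at ωB97M-V/def2-TZVP//B3LYP-D3(BJ)/def2-SVP in the gas phase. The reference value for our comparison is a 79.0 kcal/mol barrier in electronic energy above the minimum at the reactant end of the path at M06-2X/def2-TZVP//B3LYP-D3(BJ)/def2-SVP in the gas phase. Against that figure, the blind forecast of 55.0 kcal/mol for the barrier in electronic energy above the minimum at the reactant end of the path at M06-2X/def2-TZVP//B3LYP-D3(BJ)/def2-SVP in the gas phase came out 24.0 kcal/mol too low.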